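`C/[N:9]=[C:4](\C(F)(F)F)[O:5][c:6]1ccc(C=O)cc1>>C[N:9]([C:4](C(F)(F)F)=[O:5])[c:6]1ccc(C=O)cc1`

`CCOc1cc[c:6]([O:5]/[C:4](C(F)(F)F)=[N:9]/C)cc1>>CCOc1cc[c:6]([N:9](C)[C:4](C(F)(F)F)=[O:5])cc1`

Taken from left to right as drawn, the one reaction is a Chapman rearrangement and so is the other.

Both reactions share one reacting unit of four atoms: C4, which carries a trifluoromethyl group; O5; N9, which carries a methyl group; and C6, a carbon of a benzene ring. One molecule stands on each side of each arrow. On the left-hand side the ring is joined through O5 to C4, and C4 is joined to N9, which has two neighbours. On the right-hand side N9 has three neighbours, namely its methyl group, C4 and the ring, and O5 is a terminal carbonyl oxygen on C4, so the molecule is an amide. In both reactions alike, the bond that the right-hand side has and the left-hand side lacks is C6-N9, and the bond that is gone is C6-O5. In the same reaction the O5-C4 bond rises to a double bond and the C4-N9 bond drops to a single bond. The one group that differs is the ring substituent: the formyl member carries a formyl group, and the ethoxy member carries an ethoxy group. On each side of each reaction this group stands on the ring carbon opposite C6. That ring carbon is neither a reacting atom nor next to one.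

Only the kind of energy changes; level and medium stay B3LYP-D3(BJ)/def2-SVP and the gas phase; a difference of 1.0 kcal/mol or less is too close to call; above that, the lower reaction energy is the more negative or less positive one; the same structures, optimised at B3LYP-D3(BJ)/def2-SVP, are used for both kinds of energy, and the harmonic frequencies come from that level; for both members the reaction energy is taken between the reactant and the product, each at its lowest located minimum, right-hand side less left-hand side; the conditions behind a free energy are an ideal gas at 1 atm for each molecule, and 298.15 K.

For the reaction energy in electronic energy the calculation returns -20.3 kcal/mol for the formyl member and -22.8 kcal/mol for the ethoxy member, so that the ethoxy member lies 2.5 kcal/mol lower.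

In free energy the reaction energy of the formyl member is -19.6 kcal/mol and that of the ethoxy member -21.6 kcal/mol, so that the ethoxy member lies 2.0 kcal/mol lower.

On paper, the ethoxy member's reaction forwards and the formyl member's backwards add up to an exchange, whose energy is the ethoxy member's reaction energy less the formyl member's.

The step from electronic energy to free energy changes the reaction energy of the formyl member by +0.7 kcal/mol and that of the ethoxy member by +1.2 kcal/mol; the difference reads -2.5 kcal/mol in electronic energy and -2.0 kcal/mol in free energy and so changes by 0.5 kcal/mol.

The count for this class covers 178 pairs built from 132 reactions: by size, reaction energies shift by 1.0 kcal/mol in the median and differences change by 0.5 kcal/mol; eight in ten differences change by no more than 0.9 kcal/mol; for the 67 pairs that can be ranked in electronic energy, the ranking in free energy is the same in 55, reversed in none and too close to call in 12; this pair was itself counted.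

For a pair of the class that was not counted, the difference in free energy can be put equal to the one in electronic energy, a rule that is off by 0.9 kcal/mol or less eight times out of ten; in 55 of the 67 ranked pairs the lower member stays the same; for a single reaction energy the median shift is 1.0 kcal/mol, two times the difference's 0.5 kcal/mol or more; the accuracy of the harmonic treatment is not what these counts test.

This pair: a change of 0.5 kcal/mol in the difference, within the 0.9 kcal/mol that covers eight pairs in ten; and the ethoxy member keeps the lower reaction energy from electronic energy to free energy.

How often such an estimate holds was counted on some computed cases of the class; for further cases it may hold less often.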